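`N#C[C:1]#[N+:9][O-:4].C[C:5](C)=[CH:6]C=O>>C[C:5]1(C)[C:1](C#N)=[N:9][O:4][C@H:6]1C=O`

`N#C[C:1]#[N+:9][O-:4].C[C:5](C)=[CH:6]C#N>>C[C:5]1(C)[C:1](C#N)=[N:9][O:4][C@H:6]1C#N`

Read from left to right, both reactions drawn here are of one class: each is a 1,3-dipolar cycloaddition of a nitrile oxide to an alkene.

The single change between the formyl member and the cyano member is the group on C6 of the alkene: a formyl group in the one, a cyano group in the other. The nitrile oxide is the same molecule in both members: a chain of C1, N9 and O4, with a positive formal charge on N9, a negative formal charge on O4, and a cyano group on C1. The alkene has two methyl groups on C5 and a hydrogen beside the changed group on C6; it is an unsaturated aldehyde in the formyl member and an unsaturated nitrile in the cyano member. Two bonds form in each reaction, C1-C5 and O4-C6, and none breaks as drawn. C5-C6 drops to a single bond, and C1-N9, drawn triple in the nitrile oxide, is drawn double in the product. The changed group stands directly on C6, an atom that receives a new bond. Each product is a neutral five-membered ring running O4, N9, C1, C5, C6, and the substituents stay on the atoms that carried them.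

The kind of energy and the level stay the same throughout: electronic energy, at B3LYP-D3(BJ)/def2-SVP; one set of geometries, from the gas phase, serves both media; two barriers that lie 1.0 kcal/mol or less apart count as too close to call; the zero of both barriers is the separated molecules.

In the gas phase the barrier is 10.9 kcal/mol for the formyl member and 13.5 kcal/mol for the cyano member; the formyl member's is the lower by 2.6 kcal/mol.

The barriers in a conductor-like polarizable continuum model of toluene are 11.5 kcal/mol for the formyl member and 14.1 kcal/mol for the cyano member: the two lie 2.6 kcal/mol apart, and the formyl member has the lower barrier.

From the gas phase to the conductor-like model of toluene the formyl member's barrier moves by +0.6 kcal/mol and the cyano member's by +0.6 kcal/mol: taken as the cyano member's barrier less the formyl member's, the gap is +2.6 kcal/mol before the change and after, no move to the tenth.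

Over 781 counted pairs, made of 884 reactions of this class, by size, the median move is 0.9 kcal/mol for a barrier and 0.2 kcal/mol for a gap, and eight gaps of ten move by 0.4 kcal/mol or less; the order that is called in the gas phase, in 445 pairs, stands in the conductor-like model of toluene in 420, is turned round in none and is too close to call in 25; this pair is among those counted.

Turning to a further pair of the class, the gap in the conductor-like model of toluene is estimated as the gap in the gas phase, plus or minus 0.4 kcal/mol in eight cases of ten; the barriers themselves move at least twice as far: 0.9 kcal/mol in the median against 0.2 kcal/mol; none of these numbers says how accurate the continuum model is.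

With 0.0 kcal/mol, the move of this pair's gap lies within the 0.4 kcal/mol that eight of ten keep; and the order stands: the lower barrier is the formyl member's in the gas phase and in the conductor-like model of toluene.

How often such an estimate holds was counted on some computed cases of the class; for further cases it may hold less often.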